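Across `C=CC[N+:5](=[CH2:3])[O-:4].O=[N+]([O-])[CH:6]=[CH2:8]>>C=CC[N:5]1[CH2:3][CH2:8][C@@H:6]([N+](=O)[O-])[O:4]1`, which bonds have to be made and broken among C3, C8, C6, O4 and N5?

As drawn, from left to right, this step is a 1,3-dipolar cycloaddition of a nitrone to an alkene.

Two bonds form: C3-C8 and O4-C6. As drawn, none of the bonds between these atoms breaks outright. C3-N5 drops to a single bond, and C8-C6 drops to a single bond. N5-O4 is drawn as a single bond on both sides of the arrow.

What does the nitrone bring to these bonds? Its carbon C3 is an unsubstituted methylene end, double-bonded to N5. N5 bears the formal positive charge, and O4, joined to N5 alone, bears the formal negative charge. The third substituent on N5 is an allyl group, whose carbon-carbon double bond holds no labelled atom and stands unchanged in the product.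

What does the other molecule bring? It is nitroethene. Its double bond runs between C8, a methylene end with two hydrogens, and C6, which bears one hydrogen and the nitro group.

Which atoms make up the reacting set? The nitrone contributes three, C3, N5 and O4, and nitroethene contributes two, C8 and C6. At the transition state these five reacting atoms form a ring, and its shape is endo.

What is new in the product? It has a five-membered isoxazolidine ring, made of one nitrogen, one oxygen and three carbons. The formal charges on N5 and O4 are gone, N5 keeps its allyl group, and C6 is a stereocentre bearing the nitro group, one hydrogen and the ring oxygen O4.

The geometries come from B3LYP-D3(BJ)/def2-SVP; the barriers, electronic energies in the gas phase, count from the complex of the two partners. The two molecules first bind to a complex that lies 9.9 kcal/mol below them at B3LYP-D3(BJ)/def2-SVP; the saddle point lies above that complex and 1.2 kcal/mol below the separated molecules: hence the barriers here count from the complex. The depth of the complex is no sharp number here: in a double-zeta basis close partners borrow each other's basis functions, and that lowers both the complex and the transition state by a few kcal/mol against the separated molecules.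

From B3LYP-D3(BJ)/def2-SVP to ωB97M-V/def2-TZVP this step's barrier goes from 8.7 kcal/mol to 12.9 kcal/mol: by +4.2 kcal/mol. Eight of ten of the 386 steps of its class computed alike show a move between +1.4 kcal/mol and +4.1 kcal/mol, with a median of +2.8 kcal/mol: this step lies over the upper end of that span. Add the class's median to a barrier at B3LYP-D3(BJ)/def2-SVP: in eight of ten or more of these steps the sum lay within 1.4 kcal/mol of the barrier at ωB97M-V/def2-TZVP; on a next step of the class allow for as much. For this step too the sum came within the allowance: 11.5 kcal/mol, 1.4 kcal/mol from its barrier at ωB97M-V/def2-TZVP; that allowance is the span's longer side: a step can lie beyond the nearer end of the span and within the allowance; taken as it is, the barrier at B3LYP-D3(BJ)/def2-SVP misses that at ωB97M-V/def2-TZVP by 4.2 kcal/mol; this step is one of the 386 steps counted.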